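`FC(F)(F)[C:8]1=[CH:5][CH:1]=[CH:6][C@H:2]1[SiH3:3]`

Let me look at the ring. It has five carbons: C8, C5, C1, C6 and C2. C2 is the one saturated ring carbon, and it carries a hydrogen and the silyl group with Si3. C8, right next to C2, carries the trifluoromethyl group. C6, the other neighbour of C2, carries a hydrogen. The drawn double bonds are C8-C5 and C1-C6. I write the step out: `FC(F)(F)[C:8]1=[CH:5][CH:1]=[CH:6][C@H:2]1[SiH3:3]>>FC(F)(F)[C@:8]1([SiH3:3])[CH:5]=[CH:1][CH:6]=[CH:2]1`.

Now I read the change. Si3 leaves C2 and lands on C8, which then holds both the silyl group and the trifluoromethyl group. Si3-C8 forms. Si3-C2 breaks. C2-C6 rises to a double bond, and so does C5-C1. C8-C5 drops to a single bond, and so does C1-C6.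

The step drawn here, read from left to right, is a [1,5]-sigmatropic shift of a silyl group around a cyclopentadiene ring.

What is still open? How high is the saddle point above the reactant? What does the reaction energy come to? How far does each number differ from one level to another?

The saddle point and the minima on both sides were optimised at B3LYP-D3(BJ)/def2-SVP, and I begin there. Every other level is a single point on those geometries. The level is B3LYP-D3(BJ)/def2-SVP in the gas phase and the energies are given in electronic energy, unless something else is named; a barrier is counted from the reactant at its lowest located minimum. The calculation gives a barrier of 15.5 kcal/mol in electronic energy above the reactant at its lowest located minimum at B3LYP-D3(BJ)/def2-SVP in the gas phase. For the step as a whole I note a reaction energy of 2.5 kcal/mol in electronic energy between the separate, relaxed molecules of the two sides at B3LYP-D3(BJ)/def2-SVP in the gas phase.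

Next I keep the basis set and change the functional. This single point yields a barrier of 15.4 kcal/mol in electronic energy above the reactant at its lowest located minimum at ωB97X-D/def2-SVP//B3LYP-D3(BJ)/def2-SVP in the gas phase. The step as a whole comes to a reaction energy of 2.3 kcal/mol in electronic energy between the separate, relaxed molecules of the two sides at ωB97X-D/def2-SVP//B3LYP-D3(BJ)/def2-SVP in the gas phase. What is the shift against the geometry's own level? In electronic energy in the gas phase, the change from B3LYP-D3(BJ)/def2-SVP to ωB97X-D/def2-SVP//B3LYP-D3(BJ)/def2-SVP moves the barrier, counted from the reactant at its lowest located minimum, by 0.1 kcal/mol, which counts as about the same.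

Last I keep that functional and change the basis set. This single point yields a barrier of 15.8 kcal/mol in electronic energy above the reactant at its lowest located minimum at ωB97X-D/6-311+G(d,p)//B3LYP-D3(BJ)/def2-SVP in the gas phase. For the step as a whole I write down a reaction energy of 2.1 kcal/mol in electronic energy between the separate, relaxed molecules of the two sides at ωB97X-D/6-311+G(d,p)//B3LYP-D3(BJ)/def2-SVP in the gas phase. And the shift against the geometry's own level? In electronic energy in the gas phase, the change from B3LYP-D3(BJ)/def2-SVP to ωB97X-D/6-311+G(d,p)//B3LYP-D3(BJ)/def2-SVP moves the barrier, counted from the reactant at its lowest located minimum, by 0.2 kcal/mol, which counts as about the same.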